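`C[C@H:1]1[CH:8]=[C:7](c2ccccn2)[CH2:2][N:4]=[N:3]1`

A methyl group and one hydrogen sit on C1, which is a stereocentre and is bonded to N3 and to C8. C8 carries one hydrogen and is joined by a double bond to C7. C7 bears a pyridyl ring, attached through the ring carbon next to the ring nitrogen, and is bonded on to C2. C2 is a methylene end with N4 as its neighbour, and N4 is joined to N3 by a double bond. The drawn reactant is a six-membered ring holding a nitrogen-nitrogen double bond.

The step as drawn is `C[C@H:1]1[CH:8]=[C:7](c2ccccn2)[CH2:2][N:4]=[N:3]1>>C/[CH:1]=[CH:8]/[C:7](c1ccccn1)=[CH2:2].[N:4]#[N:3]`. As drawn, from left to right, this step is a retro-Diels-Alder loss of dinitrogen from a 3,6-dihydropyridazine to a diene. The two bonds that break are C1-N3 and C2-N4. C1-C8 rises to a double bond, C7-C2 rises to a double bond, C8-C7 drops to a single bond, and N4-N3 rises to a triple bond. On the product side the chain C1, C8, C7, C2 is a diene, with the methyl group still on C1 and the pyridyl ring still on C7, and N3 and N4 leave as dinitrogen.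

From these structures the forecaster expected a strongly downhill step, since dinitrogen should be an exceptionally good leaving fragment and the new diene should gain from conjugation with the pyridyl ring and from the methyl group on C1. With the product side so low in energy, the transition state should lie early on the path. The two breaking bonds were not expected to be equivalent. The forecaster judged that the secondary carbon C1 would tolerate developing electron deficiency or radical character better than the primary carbon C2. The forecaster thought that the pyridyl group on C7 might help at C2, but it judged the substituent directly on the breaking carbon to matter more. C1-N3 should therefore run ahead of C2-N4 along the path. Both bonds should still lengthen within one concerted event with no intermediate, so the path should run in one stage through a single asynchronous transition state. For the barrier, the forecaster reasoned that the stability of the expelled dinitrogen would make the step easier. It reasoned as well that the two bonds to nitrogen would still have to break before that stability was felt, and it inferred a value for the barrier from these two points.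

The path can now be followed from the reactant end. Unless something else is named, an energy here is an electronic energy at B3LYP-D3(BJ)/def2-SVP in the gas phase, and a barrier is counted from the minimum at the reactant end of the path. By bond order is meant the Wiberg bond order in the IAO basis, by charge the IAO charge.

The two carbon-nitrogen bonds are the things to watch in the ring, and in the calculation 26% into the stretch of the path in which the bonds change, the electronic energy at B3LYP-D3(BJ)/def2-SVP in the gas phase stands at 8.9 kcal/mol above the minimum at the reactant end of the path; C1-N3 is 1.87 Å long (bond order 0.56), C2-N4 is 1.76 Å long (0.66). Where does the transition state lie? The transition state lies at 28% of the stretch of the path in which the bonds change. How high is the climb to that saddle point? The calculation returns an 8.9 kcal/mol barrier in electronic energy above the minimum at the reactant end of the path at B3LYP-D3(BJ)/def2-SVP in the gas phase. Beside it stands a 12.4 kcal/mol barrier in electronic energy above the minimum at the reactant end of the path at ωB97M-V/def2-TZVP//B3LYP-D3(BJ)/def2-SVP in the gas phase. The blind forecast of 28.0 kcal/mol for the barrier in electronic energy above the minimum at the reactant end of the path at B3LYP-D3(BJ)/def2-SVP in the gas phase was 19.1 kcal/mol too high. For the place of the saddle point on the path, the blind forecast that the transition state would be early holds: judged by how far the bond changes have come, the transition state is early.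

Do the two carbon-nitrogen bonds change together or one after the other? Each bond has its own mark on the path to look at. C1-N3 reaches half of its change at 32% of the stretch of the path in which the bonds change, and C2-N4 reaches half of its change at 38% of that stretch. With regard to their sequence, the blind forecast that C1-N3 would change before C2-N4 along the path has the numbers leaning in its favour: they put C1-N3 ahead, though not by enough on every measure for a firm call. On the number of stages, the forecast that the path would run in one stage holds: the path has a single stage.

Past the saddle point, the same two bonds are the next thing to look at. 51% into the stretch of the path in which the bonds change, the electronic energy at B3LYP-D3(BJ)/def2-SVP in the gas phase stands at 0.5 kcal/mol above the minimum at the reactant end of the path; C1-N3 is 2.11 Å long (bond order 0.23), C2-N4 is 2.03 Å long (0.29). The point at 51% of that stretch is not the path's end: its energy stands 30.5 kcal/mol above the minimum at the product end of the path. The step has a reaction energy in electronic energy between the minima at the two ends of the path at B3LYP-D3(BJ)/def2-SVP in the gas phase that comes to -30.0 kcal/mol.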